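`CCCC[C@:4]1([Cl:2])[N:8]=[N:3]1`

C4-N8 and C4-N3 are the two bonds that have to break, and you can find both in the reaction as drawn: `CCCC[C@:4]1([Cl:2])[N:8]=[N:3]1>>CCCC[C:4][Cl:2].[N:8]#[N:3]`. As drawn, from left to right, this step is a loss of dinitrogen from a diazirine to a carbene. What do you have on the left? One molecule, built round C4. That carbon is a ring atom, and it also carries two groups outside the ring. Which ring? A three-membered ring of C4, N8 and N3, with N8 joined to N3 by a double bond and each nitrogen joined to C4 by a single bond. So C4 holds four bonds in all: one to N8, one to N3, one to Cl2, and one to an unbranched butyl chain. Neither nitrogen carries anything beyond its two ring partners. The chain has four carbons, and no bond in it changes between the two sides of the arrow. Does any hydrogen move? None does: you will find no bond to hydrogen among the changes.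

What has to be made, then? No bond forms between atoms that were apart. N8 and N3 are neighbours on the left. What stands on the right? Two molecules, and the ring is gone. N8-N3 rises to a triple bond, and the pair stands as dinitrogen, a molecule of its own, each nitrogen bearing its partner and nothing else. C4 now bears two bonds, one to Cl2 and one to the butyl chain, and that carbon is the carbene centre. The bond C4-Cl2 is drawn single on both sides.

Electronic energies in the gas phase, barriers from the reactant at its lowest located minimum; both levels on geometries from B3LYP-D3(BJ)/def2-SVP. This step's barrier reads 37.7 kcal/mol at M06-2X/def2-TZVP and 35.3 kcal/mol at ωB97M-V/def2-TZVP, a move by -2.4 kcal/mol. That move has a median of -2.1 kcal/mol in its class (53 steps computed alike) and runs from -2.4 kcal/mol to -1.8 kcal/mol in eight of ten: this step lies at the lower edge of that span. A next step of this class computed alike: its barrier at M06-2X/def2-TZVP plus the class's median, give or take 0.3 kcal/mol, is what to expect at ωB97M-V/def2-TZVP: it held in eight of ten or more of these steps. This step's own sum, 35.6 kcal/mol, misses its barrier at ωB97M-V/def2-TZVP by 0.3 kcal/mol: within the allowance; with nothing added the two barriers lie 2.4 kcal/mol apart; this step is one of the 53 steps counted.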